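`[CH2:9]=[S+:8][O-:7].c1cncc([C:4]#[CH:2])c1>>c1cncc([C:4]2=[CH:2][CH2:9][S:8][O:7]2)c1`

`[CH2:9]=[S+:8][O-:7].FC(F)(F)[C:4]#[CH:2]>>FC(F)(F)[C:4]1=[CH:2][CH2:9][S:8][O:7]1`

The two reactions drawn here belong to one class: read from left to right, each is a 1,3-dipolar cycloaddition of a sulfine (a thiocarbonyl oxide) to an alkyne.

The single change between the two is the group on C4. In the 3-pyridyl member, C4 carries a 3-pyridyl group, a six-membered ring with one ring nitrogen, bonded to C4 through a ring carbon. In the trifluoromethyl member, C4 carries a trifluoromethyl group, a carbon bearing three fluorines. The rest of the drawing is shared. The sulfine is the same molecule in both: methylene carbon C9 is double-bonded to S8, and S8 is bonded to O7, with a formal plus on S8 and a formal minus on O7. Its partner is a terminal alkyne, with C4 triple-bonded to C2 and one hydrogen on C2. Two bonds form: C9-C2 and O7-C4. No bond is drawn as breaking. C9-S8 drops to a single bond, and C2-C4 is drawn as a double bond in the product. The changed group sits directly on a reacting atom: C4 is the carbon that takes the new bond to O7. Each product is a neutral five-membered ring, running O7, S8, C9, C2, C4 and back to O7, with the group on C4.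

No structure is optimised anew for the other kind of energy: geometries and harmonic frequencies are those of B3LYP-D3(BJ)/def2-SVP; either member's barrier starts from the separated molecules; two barriers that lie 1.0 kcal/mol or less apart count as too close to call; the numbers compared are barriers at B3LYP-D3(BJ)/def2-SVP in the gas phase; for the free energies every molecule counts as an ideal gas at 1 atm and 298.15 K; at the saddle point the two molecules move as one: of two molecules' translation and rotation only one molecule's is left, and the free energy counts that loss where the electronic energy does not.

In electronic energy the barrier is 9.9 kcal/mol for the 3-pyridyl member and 10.3 kcal/mol for the trifluoromethyl member; the gap, 0.4 kcal/mol, is too close to call.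

In free energy, the 3-pyridyl member has a barrier of 21.9 kcal/mol and the trifluoromethyl member one of 23.0 kcal/mol: the two lie 1.1 kcal/mol apart, and the 3-pyridyl member has the lower barrier.

From electronic energy to free energy the 3-pyridyl member's barrier moves by +12.0 kcal/mol and the trifluoromethyl member's by +12.7 kcal/mol; the gap between the two, counted as the trifluoromethyl member's barrier less the 3-pyridyl member's, changes from +0.4 kcal/mol to +1.1 kcal/mol, by 0.7 kcal/mol.

Across 562 counted pairs of 457 reactions in this class, the median size of a barrier's move is 13.5 kcal/mol, that of a gap's move 0.4 kcal/mol; 0.7 kcal/mol or less holds for eight of ten gaps; the order that is called in electronic energy, in 276 pairs, stands in free energy in 221, is turned round in none and is too close to call in 55; this pair is one of those counted.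

With a further pair of the class in view, the gap in free energy is estimated as the gap in electronic energy, plus or minus 0.7 kcal/mol in eight cases of ten; against a gap's 0.4 kcal/mol, a barrier's own median move is 13.5 kcal/mol: twice as much or more; these numbers are on the change of the kind of energy alone, not on how true the harmonic treatment is.

With 0.7 kcal/mol, the move of this pair's gap lies within the 0.7 kcal/mol that eight of ten keep; in electronic energy the two are too close to call; in free energy the 3-pyridyl member has the lower barrier.

How often such an estimate holds was counted on some computed cases of the class; for further cases it may hold less often.

The def2-SVP basis is too small for the bonds of oxidised sulfur. With the geometries unchanged, a better level, ωB97M-V/def2-TZVP, gives electronic barriers of 20.8 kcal/mol for the 3-pyridyl member and 19.9 kcal/mol for the trifluoromethyl member. In free energy, by the same corrections as above, they become 32.8 kcal/mol for the 3-pyridyl member and 32.6 kcal/mol for the trifluoromethyl member, so there the two barriers are too close to rank.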